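`CC(C)(C)/[CH:8]=[CH:1]\[CH2:4][N:2]=[N+:6]=[N-:9]>>CC(C)(C)[C@H:8]([CH:1]=[CH2:4])[N:9]=[N+:6]=[N-:2]`

`c1coc(/[CH:8]=[CH:1]\[CH2:4][N:2]=[N+:6]=[N-:9])c1>>c1coc([C@@H:8]([N:9]=[N+:6]=[N-:2])[CH:1]=[CH2:4])c1`

As drawn, from left to right, either reaction is a [3,3]-sigmatropic shift of an allylic azide (Winstein rearrangement).

In the tert-butyl member and the 2-furyl member alike, the reacting chain is the same: it runs C8, C1, C4, N2, N6, N9. In each reactant, C8 and C1 are joined by a cis double bond, C4 is a methylene carbon bound to C1, and the azide group is attached to C4 through N2, with N6 at its centre and N9 at its free end. The bond N9-C8 forms and the bond N2-C4 breaks, so the azide group changes its point of attachment from C4 to C8. C4-C1 rises to a double bond, and C1-C8 drops to a single bond. N9 becomes the nitrogen bound to carbon, and N2 becomes the free end. The one group that is changed stands on C8: the tert-butyl member carries a tert-butyl group there, and the 2-furyl member carries a 2-furyl group, bound through a ring carbon. C8 is therefore an atom that gains a bond. The furan ring has five atoms, one of them oxygen. Each product is again an allylic azide: C8 bears the azide group through N9, the changed group, one hydrogen and a vinyl group made up of C1 and C4.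

Each structure is the one optimised in the gas phase, with the solvent model added by a single-point calculation; which barrier is the lower is said only for gaps over 1.0 kcal/mol; all barriers here are electronic energies from one level, B3LYP-D3(BJ)/def2-SVP; for either member a barrier is the height above the reactant at its lowest located minimum.

In the gas phase one finds a barrier of 24.3 kcal/mol for the tert-butyl member and of 26.6 kcal/mol for the 2-furyl member; the tert-butyl member's is the lower by 2.3 kcal/mol.

In a conductor-like polarizable continuum model of acetonitrile the calculation gives 22.8 kcal/mol for the tert-butyl member and 24.0 kcal/mol for the 2-furyl member: the tert-butyl member has the lower barrier, by 1.2 kcal/mol.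

The tert-butyl member's barrier moves by -1.5 kcal/mol from the gas phase to the conductor-like model of acetonitrile, the 2-furyl member's by -2.6 kcal/mol; the gap, the 2-furyl member's barrier less the tert-butyl member's, goes from +2.3 kcal/mol to +1.2 kcal/mol: a move of 1.1 kcal/mol.

Among 106 counted pairs that 82 reactions of the class form, a barrier's move has a median size of 1.6 kcal/mol, a gap's move one of 1.3 kcal/mol, and eight of ten gaps move by no more than 1.9 kcal/mol; where the gap is called in the gas phase, in 92 pairs, the order holds in the conductor-like model of acetonitrile in 88, turns in none and is too close to call in 4; this pair is one of those counted.

With a further pair of the class in view, the estimate of the gap in the conductor-like model of acetonitrile is the gap in the gas phase, to within 1.9 kcal/mol in eight cases of ten; the barriers themselves move somewhat further: 1.6 kcal/mol in the median against 1.3 kcal/mol, less than twice as far; these numbers are on the change of medium alone, not on how true the continuum model is.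

Here the gap moves by 1.1 kcal/mol, which is within the allowance of 1.9 kcal/mol; the pair's order holds: the tert-butyl member has the lower barrier in the gas phase and in the conductor-like model of acetonitrile.

How often such an estimate holds was counted on some computed cases of the class; for further cases it may hold less often.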